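Look at the groups around the reacting atoms before anything else, and take the propyl member as your drawing: `C[C:6](C)=[N+:4]=[N-:2].CCC[C:9](C)=[CH2:5]>>CCC[C@@:9]1(C)[C:6](C)(C)[N:4]=[N:2][CH2:5]1`. The diazo partner `C[C:6](C)=[N+:4]=[N-:2]` is the same in all five members, and its carbon C6 carries two methyl groups. On the alkene `[CH2:5]=[C:9](C)CCC`, C5 is a bare methylene end, while C9 carries a methyl group and the group that varies.

What happens to these atoms? The new bonds C6-C9 and N2-C5 form, C9-C5 drops to a single bond, and C6-N4 drops to a single bond. At the transition state the reacting atoms form a ring of five atoms.

What differs from member to member? Only the group on C9, and that group sits directly on a reacting atom. In `[CH2:5]=[C:9](C)CCC` and `[CH2:5]=[C:9](C)CC(=O)OC`, a methylene joins the group to C9, and in the second of these that methylene bears an ester group. In `[CH2:5]=[C:9](C)C1OCCO1` and `[CH2:5]=[C:9](C)C1CCC1`, a ring carbon stands on C9: the 1,3-dioxolan-2-yl carbon bears two ring oxygens, and the cyclobutyl carbon bears two ring carbons. In `[CH2:5]=[C:9](C)C(=O)CC`, C9 carries a carbonyl carbon, with the carbonyl group right beside the double bond.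

What would you guess from these drawings alone? The forecaster reasoned that the diazo compound would supply the electrons, and that anything lowering the alkene's empty orbital would help. It thought that a large group directly on C9 would cost energy beside the dimethyl carbon. The forecaster expected that the propanoyl member would be lowest since its carbonyl would pull the alkene's empty orbital down. The forecaster expected that the (methoxycarbonyl)methyl member would come second, with an inductive pull from its ester and no added size at C9. The forecaster judged that the 1,3-dioxolan-2-yl member would come third, since the size of its branched carbon would cancel part of the gain from its two oxygens. The forecaster judged that the propyl member would come fourth as the plain reference. The forecaster expected that the cyclobutyl member would be highest, with a branched carbon on C9 and no electronic compensation.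

Now to the energies. For all that comes, the setting, unless another is named: electronic energy, ωB97M-V/def2-TZVP//B3LYP-D3(BJ)/def2-SVP, the gas phase, with a barrier measured from the separated molecules.

How high are the barriers? The blind forecast that the barriers would rise in the order the propanoyl member, the (methoxycarbonyl)methyl member, the 1,3-dioxolan-2-yl member, the propyl member and the cyclobutyl member does not hold: in rising order of the barrier in electronic energy above the separated molecules at ωB97M-V/def2-TZVP//B3LYP-D3(BJ)/def2-SVP in the gas phase: the propanoyl member, 10.7 kcal/mol; the 1,3-dioxolan-2-yl member, 13.6 kcal/mol; the (methoxycarbonyl)methyl member, 16.3 kcal/mol; the propyl member, 17.6 kcal/mol, and the cyclobutyl member, 17.9 kcal/mol, about the same. The calculation gives a range of 7.2 kcal/mol between the lowest and the highest value of the barrier in electronic energy above the separated molecules at ωB97M-V/def2-TZVP//B3LYP-D3(BJ)/def2-SVP in the gas phase in the series. Beside it stands a range of 6.7 kcal/mol between the lowest and the highest value of the barrier in electronic energy above the separated molecules at B3LYP-D3(BJ)/def2-SVP in the gas phase in the series.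

Does the reaction energy go along with the barrier? In rising order of the reaction energy in electronic energy between the separate, relaxed molecules of the two sides at ωB97M-V/def2-TZVP//B3LYP-D3(BJ)/def2-SVP in the gas phase: the 1,3-dioxolan-2-yl member, -42.1 kcal/mol; the (methoxycarbonyl)methyl member, -39.5 kcal/mol, and the cyclobutyl member, -39.4 kcal/mol, and the propyl member, -38.9 kcal/mol, and the propanoyl member, -38.8 kcal/mol, about the same.

Now turn to the transition states themselves. For the bonds and charges, by bond order is meant the Wiberg bond order in the IAO basis, by charge the IAO charge, at B3LYP-D3(BJ)/def2-SVP. The transition state is early in all five members.

How evenly do the two new bonds come in? In rising order of the synchronicity at the transition state: the propanoyl member, 0.85; the (methoxycarbonyl)methyl member, 0.98, and the 1,3-dioxolan-2-yl member, 0.98, and the cyclobutyl member, 0.99, and the propyl member, 0.99, about the same. At the transition state of the propyl member, N2-C5 and C6-C9 are about equally far along. N2-C5 and C6-C9 are about equally far along at the transition state of the 1,3-dioxolan-2-yl member.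

How far have they come? On average the two forming bonds stand at 38% of their change in bond order at the transition state of the propanoyl member, and on average the two forming bonds stand at 34% of their change in bond order at the transition state of the 1,3-dioxolan-2-yl member.

Next, the charges, beginning with the diazo carbon. In rising order of the charge on C6 at the transition state: the (methoxycarbonyl)methyl member, 0.02 e, and the cyclobutyl member, 0.02 e, and the propyl member, 0.02 e, and the 1,3-dioxolan-2-yl member, 0.03 e, about the same; the propanoyl member, 0.06 e. Now go over to the methylene end of the alkene, and read C5 with a charge of -0.27 e at the transition state of the propanoyl member, then C5 with a charge of -0.29 e at the transition state of the 1,3-dioxolan-2-yl member, then C5 with a charge of -0.31 e at the transition state of the propyl member.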